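`CO[Si](OC)(OC)[C@@H:1]([C:4]#[CH:8])[O:5][CH:2]=[CH2:6]`

As drawn, C1 carries four different groups: a trimethoxysilyl group, one hydrogen, the ether oxygen O5 and an ethynyl group made of C4 and C8, with the terminal hydrogen on C8. O5 also bears a vinyl group: C2 is joined to O5, and C6 is the methylene end. Read from one end, the atoms C6, C2, O5, C1, C4 and C8 make an open chain of six atoms, with a double bond at one end, a triple bond at the other, and the single bonds C2-O5, O5-C1 and C1-C4 between them. The reaction as drawn is `CO[Si](OC)(OC)[C@@H:1]([C:4]#[CH:8])[O:5][CH:2]=[CH2:6]>>CO[Si](OC)(OC)[CH:1]=[C:4]=[CH:8][CH2:6][CH:2]=[O:5]`.

The two ends of the chain, C6 and C8, are the atoms joined by the new carbon-carbon bond: C6-C8 forms. In the same step O5-C1 breaks, and the oxygen parts from the carbon that bears silicon. The silicon stays on C1, and no bond to it changes. On the oxygen side, C2-O5 rises to a double bond and C6-C2 drops to a single bond, so the vinyl ether unit ends up as an aldehyde: C2 keeps its hydrogen, and C6 is now a methylene group bonded to C8. On the other side, C1-C4 rises to a double bond and C4-C8 goes from triple to double, so C1, C4 and C8 make up an allene. Counted as drawn, one bond forms, one breaks and the other four change order. The stereocentre drawn at C1 is gone in the product, where C1 is a doubly bonded carbon carrying the silyl group and its hydrogen. At the saddle point the reacting atoms form a ring of six atoms: C1, O5, C2, C6, C8 and C4.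

No structure was relaxed in a solvent: each number there rests on single points at the gas-phase geometries and is set against the gas phase; energies are electronic, at B3LYP-D3(BJ)/def2-SVP, the barrier counted from the minimum at the reactant end of the path; 0.5 kcal/mol or less counts as about the same. The calculation gives a barrier of 22.0 kcal/mol in the gas phase for this rearrangement. For acetonitrile, the conductor-like model raises the barrier by 0.2 kcal/mol; SMD lowers it by 0.2 kcal/mol: both count as about the same as in the gas phase. For toluene, the conductor-like model raises the barrier by 0.2 kcal/mol; SMD lowers it by 0.5 kcal/mol: both count as about the same as in the gas phase. In the conductor-like model the barrier comes out about the same in acetonitrile and in toluene: 0.0 kcal/mol apart. By charge is meant the IAO charge. The labelled atoms are C1, C2, C4, C6, C8 and O5 of the structures as drawn, and at them C6-C8 forms, O5-C1 breaks, C2-O5 and C1-C4 rise to double bonds, C6-C2 drops to a single bond and C4-C8 goes from triple to double. At the transition state the labelled atoms bear 0.14 e more charge, signs aside, than at the reactant end of the path. Take 100 steps computed alike whose labelled atoms bear over 0.10 e more charge, signs aside, at the transition state: acetonitrile in the conductor-like model lowers the barrier in 64 of them, leaves it about the same in 20 and raises it in 16; this step is among the 20 with about the same barrier; in SMD acetonitrile leaves this step's barrier about the same.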